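`O=[C:4]1[CH2:7][C@@:2](c2ccccc2)(c2ccc(F)cc2)[O:8]1>>O=[C:4]=[O:8].Fc1ccc([C:2](c2ccccc2)=[CH2:7])cc1`

`O=[C:4]1[CH2:7][C@:2](c2ccccc2)(c2ccccc2F)[O:8]1>>O=[C:4]=[O:8].Fc1ccccc1[C:2](c1ccccc1)=[CH2:7]`

Read from left to right, both reactions drawn here are of one class: each is a loss of carbon dioxide from a beta-lactone ([2+2] cycloreversion to an alkene).

What stays the same in the 4-fluorophenyl member and the 2-fluorophenyl member is the reacting core. Each reactant is built on a four-membered ring of one oxygen and three carbons. Read around the ring, C4 is the carbonyl carbon, which carries its exocyclic oxygen and is bonded to the ring oxygen O8 and to the methylene carbon C7; C7 is bonded to C2, and C2 closes the ring to O8. Besides C7 and O8, C2 bears two aryl rings, and one of them is a plain phenyl group in both members.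

In both reactions two bonds break, C7-C4 and C2-O8, and no bond forms between atoms that were apart. The C7-C2 bond rises to a double bond, and the O8-C4 bond rises to a double bond. C4 departs with its two oxygens as carbon dioxide, and the second product is an alkene in which C2 keeps both aryl rings and C7 is a terminal methylene.

The one group that is changed is the second aryl ring on C2, a fluorophenyl group. In the 4-fluorophenyl member the fluorine stands on the ring carbon opposite the one bonded to C2; in the 2-fluorophenyl member it stands on a ring carbon next to that one. The varied group is thus attached directly to C2, an atom that loses its bond to O8, and the fluorine atom itself lies further off on that ring.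

Which barrier is the lower is said only for gaps over 1.0 kcal/mol; the two barriers have one kind of zero: the reactant at its lowest located minimum; all barriers here are electronic energies in the gas phase; both levels are asked on one set of geometries, optimised at B3LYP-D3(BJ)/def2-SVP.

At B3LYP-D3(BJ)/def2-SVP the barrier is 26.6 kcal/mol for the 4-fluorophenyl member and 29.7 kcal/mol for the 2-fluorophenyl member: the two lie 3.1 kcal/mol apart, and the 4-fluorophenyl member has the lower barrier.

At B3LYP-D3(BJ)/def2-TZVP, the 4-fluorophenyl member has a barrier of 22.6 kcal/mol and the 2-fluorophenyl member one of 25.3 kcal/mol: the 4-fluorophenyl member has the lower one, by 2.7 kcal/mol.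

With the change of level the 4-fluorophenyl member's barrier moves by -4.0 kcal/mol and the 2-fluorophenyl member's by -4.4 kcal/mol: the gap (the 2-fluorophenyl member's barrier less the 4-fluorophenyl member's) goes from +3.1 kcal/mol to +2.7 kcal/mol and so moves by 0.4 kcal/mol.

For the 196 pairs counted in this class, which 106 reactions make up, a single barrier moves by a median of 3.4 kcal/mol, the gap of a pair by a median of 0.5 kcal/mol, signs left aside; eight of ten gaps keep within 1.0 kcal/mol; of the 151 pairs whose gap is called at B3LYP-D3(BJ)/def2-SVP, the order is kept at B3LYP-D3(BJ)/def2-TZVP by 140, turned round by none and too close to call for 11; this pair is among those counted.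

For a further pair of this class, what the gap is at B3LYP-D3(BJ)/def2-SVP serves as the estimate at B3LYP-D3(BJ)/def2-TZVP, and 1.0 kcal/mol is what eight of ten keep within; against a gap's 0.5 kcal/mol, a barrier's own median move is 3.4 kcal/mol: twice as much or more; these numbers are on the change of level alone, not on how true either level is.

This pair's gap moves by 0.4 kcal/mol, within the 1.0 kcal/mol that eight of ten keep; the order of the two holds, with the 4-fluorophenyl member the lower at B3LYP-D3(BJ)/def2-SVP as at B3LYP-D3(BJ)/def2-TZVP.

How often such an estimate holds was counted on some computed cases of the class; for further cases it may hold less often.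

B3LYP-D3(BJ)/def2-TZVP puts the barriers too low: on the same geometries ωB97M-V/def2-TZVP gives 34.0 kcal/mol for the 4-fluorophenyl member and 36.8 kcal/mol for the 2-fluorophenyl member.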